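`[BH3-:5][NH3+:8].Fc1c(F)c(F)c([C:4](C(F)F)=[O:2])c(F)c1F`

Make H8-O2 and H5-C4, break H8-N8 and B5-H5: those four bonds are the job in `[BH3-:5][NH3+:8].Fc1c(F)c(F)c([C:4](C(F)F)=[O:2])c(F)c1F>>[BH2:5][NH2:8].Fc1c(F)c(F)c([C@H:4](C(F)F)[OH:2])c(F)c1F`. On the left stand two partners. One is ammonia borane, with boron B5 and nitrogen N8 joined and three hydrogens on each; as drawn, B5 carries a formal minus charge and N8 a formal plus charge. The other is a ketone. Its carbonyl carbon C4 is double-bonded to O2 and carries two groups: a difluoromethyl group and a benzene ring with five fluorines, one on every remaining ring carbon.

I read the labels the way I read any reduction. Which hydrogen goes where? H5 starts on B5 and ends on C4, so the hydrogen from boron lands on the carbonyl carbon. H8 starts on N8 and ends on O2, so the hydrogen from nitrogen lands on the carbonyl oxygen. Both transfers are written in the same step, with one saddle point between the two partners and the two products. With H5-C4 and H8-O2 formed, C4-O2 drops to a single bond and the ketone has become a secondary alcohol. C4 now holds four different groups: the former H5, the hydroxyl oxygen O2, the difluoromethyl group and the fluorinated ring, so it is a stereocentre, and the product is drawn as one configuration.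

On the other side, the boron partner gives up one hydrogen from each end. B5 and N8 stay bonded, each with two hydrogens left, and the drawn product carries no formal charges.

How high is the saddle point between these two ends? Energies are electronic, at B3LYP-D3(BJ)/def2-SVP; the barrier is counted from the complex of the two partners; each number in a solvent rests on single points at the gas-phase geometries and is set against the gas phase; 0.5 kcal/mol or less counts as about the same. For the transfer of H5 and H8, the calculation finds a barrier of 7.1 kcal/mol in the gas phase. For acetonitrile, the conductor-like model raises the barrier by 1.3 kcal/mol; SMD raises it by 2.6 kcal/mol. For toluene, the conductor-like model raises the barrier by 0.7 kcal/mol; SMD raises it by 1.0 kcal/mol. Of the two solvents in the conductor-like model, acetonitrile gives the higher barrier, by 0.6 kcal/mol. The charges are IAO charges. The named atoms are B5 and N8 of the boron partner, the hydrogens H5 on boron and H8 on nitrogen, and C4 and O2 of the carbonyl group; at them H8-O2 and H5-C4 form, H8-N8 and B5-H5 break, and C4-O2 drops to a single bond. The named atoms bear about as much charge, whatever its sign, at the transition state as at the reactant end of the path. Of every 100 steps computed alike whose named atoms bear about as much charge, signs aside, at the transition state, acetonitrile in the conductor-like model lowers the barrier in 46, leaves it about the same in 36 and raises it in 18: this step is one of the 18 with the higher barrier; in SMD acetonitrile raises this step's barrier.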